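`C[CH:9]=[CH2:8].N[CH:7]([NH2:4])[NH2:6]`

Note to self on the six-membered ring of reacting atoms at the saddle point: H6, C9, C8, N4, C7, N6, and back to H6. All the bond changes of this step happen around that loop.

The whole step is `C[CH:9]=[CH2:8].N[CH:7]([NH2:4])[NH2:6]>>[H]/[N:6]=[CH:7]\N.C[CH2:9][CH2:8][NH2:4]`. The alkene is `C[CH:9]=[CH2:8]`, the triamine is `N[CH:7]([NH2:4])[NH2:6]`. C7 carries three nitrogens, and two of them take part. N6 gives up its hydrogen: N6-H6 breaks and H6-C9 forms, which puts the hydrogen on the inner alkene carbon. N4 leaves C7: C7-N4 breaks and N4-C8 forms, which puts the amino group on the terminal methylene end. C9-C8 drops to a single bond, and C7-N6 rises to a double bond. What comes out is the amine `C[CH2:9][CH2:8][NH2:4]` and the amidine `[H]/[N:6]=[CH:7]\N`. Two bonds form, two bonds break, and the third nitrogen on C7 only looks on.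

Bookkeeping for the energies: the level is B3LYP-D3(BJ)/def2-SVP in the gas phase and the energies are given in electronic energy, unless something else is named; a barrier is counted from the separated molecules. The saddle point and the minima on both sides were optimised there, and every other level is a single point on those structures.

Questions to keep in mind. How high is the barrier of this step? How far does that number differ when the dispersion term is left out? How far does it differ at the other level?

Shifts come ahead of the barriers. On the dispersion term, at B3LYP-D3(BJ)/def2-SVP, in electronic energy, the D3(BJ) dispersion term lowers the barrier, counted from the separated molecules, by 5.9 kcal/mol. For the change of level, set against B3LYP-D3(BJ)/def2-SVP, M06-2X/def2-TZVP//B3LYP-D3(BJ)/def2-SVP raises the barrier, counted from the separated molecules, by 6.6 kcal/mol, both in electronic energy in the gas phase.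

Now the barriers themselves, in that order of levels. The geometry's own level yields a 46.0 kcal/mol barrier in electronic energy above the separated molecules at B3LYP-D3(BJ)/def2-SVP in the gas phase. With the dispersion term left out, the calculation gives a 51.9 kcal/mol barrier in electronic energy above the separated molecules at B3LYP/def2-SVP//B3LYP-D3(BJ)/def2-SVP in the gas phase. The remaining single points come to a 52.6 kcal/mol barrier in electronic energy above the separated molecules at M06-2X/def2-TZVP//B3LYP-D3(BJ)/def2-SVP in the gas phase.

What does the step return once both products are apart? The three answers, kept in the same order of levels, are a reaction energy of -9.0 kcal/mol in electronic energy between the separate, relaxed molecules of the two sides at B3LYP-D3(BJ)/def2-SVP in the gas phase, a reaction energy of -8.9 kcal/mol in electronic energy between the separate, relaxed molecules of the two sides at B3LYP/def2-SVP//B3LYP-D3(BJ)/def2-SVP in the gas phase and a reaction energy of -6.6 kcal/mol in electronic energy between the separate, relaxed molecules of the two sides at M06-2X/def2-TZVP//B3LYP-D3(BJ)/def2-SVP in the gas phase.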